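How far along its path does the saddle point of this step lie, and does that go with the other steps of its kind?

Let us begin at the reactant end of the path, before any bond has started to change, and take the whole reaction as drawn: `C1CC1[C@@H:8]1C[CH:6]=[CH:5][CH:2]=[CH:3]1>>C1CC1[C:8]1=[CH:3][CH:2]=[CH:5][CH2:6]C1`. On the left stands `C1=CC[C@@H](C2CC2)C=C1`, a six-membered carbon ring with two neighbouring double bonds and one cyclopropyl group as its substituent. On the right stands `C1=CCCC(C2CC2)=C1`, again a six-membered carbon ring with two neighbouring double bonds and a cyclopropyl group.

As drawn, from left to right, this step is a [1,5]-sigmatropic hydrogen shift.

Now walk around the reactant ring, atom by atom. C8 is the saturated ring carbon that carries the cyclopropyl group. It has four different neighbours: H8, the attached carbon of the cyclopropyl group, C3, and an unlabelled ring methylene. From C8 the ring runs on to C3 and C2, which share one double bond. A single bond joins C2 to C5. C5 and C6 share the second double bond. C6 carries one hydrogen and is bonded to the unlabelled methylene, and that methylene closes the ring back to C8.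

The atom that travels is H8, and it passes from one end of the chain C8, C3, C2, C5, C6 to the other. At one end, H8-C8 breaks. At the other end, H8-C6 forms, and C6 then carries two hydrogens. Between these two ends the double bonds change places in the same step. C8-C3 rises to a double bond, and C2-C5 rises to a double bond. C3-C2 drops to a single bond, and C5-C6 drops to a single bond.

Now read the product. C8 has three neighbours: the cyclopropyl carbon, C3 and the methylene. The cyclopropyl group therefore stands on a doubly bonded ring carbon, at one end of the two double bonds. C6 and the unlabelled methylene are two saturated ring carbons side by side. The three-membered ring keeps all its bonds as drawn. C3, C2 and C5 each carry one hydrogen, and C6 carries hydrogen alone, so the cyclopropyl group on C8 is the one substituent of the ring on either side of the reaction.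

At B3LYP-D3(BJ)/def2-SVP in the gas phase: electronic energies, counted from the minimum at the reactant end of the path; a bond's progress is the share made of its change in Wiberg bond order between the path's two ends. The barrier comes to 38.6 kcal/mol, the reaction energy to -5.5 kcal/mol. The saddle point in numbers: H8-C6 1.55 Å (bond order 0.42) and H8-C8 1.52 Å (bond order 0.44). There the two forming and breaking bonds have come 49% of their way on the mean; in its class, 508 steps computed alike, the median is 49% and eight of ten lie between 47% and 51%: this step lies inside that span. Of these steps the half with a reaction energy of -3.4 kcal/mol or under has its saddle points at a median of 49%, the other half at 50%: within a point of each other: in this class the two halves do not part; this step is of the half with the lower reaction energies. Its class beside two others computed alike, in the order of their median reaction energies; each gives that median and the median of how far the bonds have come at the saddle points: 273 steps of the kind a 1,3-dipolar cycloaddition of a nitrile imine to an alkene: -56.0 kcal/mol, 23%; 90 steps of the kind a Wolff rearrangement: -23.2 kcal/mol, 40%; this step's own class, 508 steps: -3.4 kcal/mol, 49%. Eight of ten or more of the steps of this step's class keep within 2 points of its median; allow for as much on a next step of the class. At the more reliable ωB97M-V/def2-TZVP the median reaction energy for the Wolff rearrangement would be about -33 kcal/mol in place of -23.2 kcal/mol.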